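The bonds that have to be made and broken are named by the atom labels of the reaction `[BH3-:4][NH3+:1].COC(=O)OC[C:2](C)=[O:9]>>[BH2:4][NH2:1].COC(=O)OC[C@@H:2](C)[OH:9]`. As drawn, from left to right, this step is a transfer of two hydrogens from an amine borane to a carbonyl group. Two bonds form, H1-O9 and H4-C2, and two break, H1-N1 and B4-H4. The molecule that gives up the hydrogens is the amine borane `[BH3-:4][NH3+:1]`, drawn with a formal negative charge on boron B4 and a formal positive charge on nitrogen N1, and these two atoms are bonded to each other. Each of them carries three hydrogens: H4 is one of those on B4, and H1 is one of those on N1. The molecule that receives them is `COC(=O)OC[C:2](C)=[O:9]`, a neutral open chain with two carbonyl groups. The one that reacts is the ketone carbonyl between C2 and O9. C2 carries a methyl group and a methylene group, and that methylene is joined through an oxygen to a carbonate carbon, which bears the second carbonyl oxygen and a methoxy group. None of the bonds of this carbonate group is among those that change. H4 goes to the carbon end of the carbonyl, and H1 goes to its oxygen end. C2-O9 drops to a single bond. In the alcohol `COC(=O)OC[C@@H:2](C)[OH:9]`, C2 now bears four different groups and is drawn with a defined configuration, and O9 is a hydroxyl oxygen. The other product, `[BH2:4][NH2:1]`, is drawn with two hydrogens each on B4 and N1 and with no formal charge on either atom.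

Electronic energies in the gas phase, barriers from the complex of the two partners; both levels on geometries from B3LYP-D3(BJ)/def2-SVP. The two molecules first bind to a complex that lies 16.0 kcal/mol below them at B3LYP-D3(BJ)/def2-SVP; the saddle point lies above that complex and 1.6 kcal/mol below the separated molecules: hence the barriers here count from the complex. Keep basis-set superposition in mind: with a double-zeta basis, partners that sit close use each other's basis functions, so the complex and the saddle point both come out a few kcal/mol too low relative to the separated molecules. From B3LYP-D3(BJ)/def2-SVP to B3LYP-D3(BJ)/def2-TZVP this step's barrier goes from 14.4 kcal/mol to 15.5 kcal/mol: by +1.1 kcal/mol. Eight of ten of the 155 steps of its class computed alike show a move between +0.7 kcal/mol and +1.9 kcal/mol, with a median of +1.4 kcal/mol: this step lies inside that span. The barrier at B3LYP-D3(BJ)/def2-SVP with the class's median added came within 0.7 kcal/mol of the barrier at B3LYP-D3(BJ)/def2-TZVP in eight of ten or more of these steps: allow for as much on a next step of the class. On this step itself 14.4 kcal/mol with the median added gives 15.8 kcal/mol, 0.3 kcal/mol from the 15.5 kcal/mol at B3LYP-D3(BJ)/def2-TZVP: within that allowance; with nothing added the two barriers lie 1.1 kcal/mol apart; this step is itself among the 155 steps counted.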